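Trace the reaction `Fc1ccc([N:3]=[N+:2]=[N-:7])cc1.CS(=O)(=O)/[CH:4]=[CH:6]/C>>CS(=O)(=O)[C@@H:4]1[N:7]=[N:2][N:3](c2ccc(F)cc2)[C@H:6]1C` along its path from the reactant end to the product end, and state where its transition state lies and how high its barrier is.

The azide is a chain of three nitrogens. N3 carries the aryl ring, which holds a fluorine para to N3. N2, in the middle of the chain, bears the formal positive charge. N7, the terminal nitrogen, bears the formal negative charge and has no substituent. The alkene has its double bond between C4 and C6. C4 carries the methylsulfonyl group and a hydrogen, and C6 carries a methyl group and a hydrogen.

The labels in the product show what is joined to what: N3 is bonded to C6, and N7 is bonded to C4. Two bonds form, N3-C6 and N7-C4. N3-N2 drops to a single bond, and C6-C4 drops to a single bond. The product holds a five-membered ring of N3, N2, N7, C4 and C6, with no formal charge left on any nitrogen. In that ring the aryl group stands on N3, which is bonded to the methyl-bearing C6, and the methylsulfonyl group stands on C4, which is bonded to N7. C4 and C6 are stereocentres as drawn.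

As drawn, from left to right, this step is a 1,3-dipolar cycloaddition of an azide to an alkene.

The path runs in one stage.

The setting, unless another is named: electronic energy, B3LYP-D3(BJ)/def2-SVP, the gas phase, with a barrier measured from the complex of the two partners. By bond order is meant the Wiberg bond order in the IAO basis, by charge the IAO charge.

The atom pairs to watch along the path are N3 with C6 and N7 with C4. The point at 24% of the stretch of the path in which the bonds change has an electronic energy at B3LYP-D3(BJ)/def2-SVP in the gas phase of 16.0 kcal/mol above the complex of the two partners, with 2.30 Å for N3-C6 (bond order 0.16), 2.40 Å for N7-C4 (0.14).

Where does the transition state lie? The transition state comes at 44% of the stretch of the path in which the bonds change.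

How high is the barrier there? The calculation gives a 19.4 kcal/mol barrier in electronic energy above the complex of the two partners at B3LYP-D3(BJ)/def2-SVP in the gas phase. Beside it stands a 22.9 kcal/mol barrier in electronic energy above the complex of the two partners at ωB97M-V/def2-TZVP//B3LYP-D3(BJ)/def2-SVP in the gas phase.

Is this transition state early or late? Early or late is judged here by the bond orders: on average the two forming bonds have come 35% of their way at the transition state (early under 40%, late over 60%), which makes it early; the place on the way, in per cent of the stretch, is a second measure.

Now N3-C6 and N7-C4 are again the bonds to look at. The point at 96% of the stretch of the path in which the bonds change has an electronic energy at B3LYP-D3(BJ)/def2-SVP in the gas phase of 10.0 kcal/mol below the complex of the two partners, with 1.58 Å for N3-C6 (bond order 0.88), 1.61 Å for N7-C4 (0.92). The path goes on beyond the point at 96% of that stretch: the energy there is still 8.9 kcal/mol above the minimum at the product end of the path. The calculation assigns the step a reaction energy that comes to -18.9 kcal/mol in electronic energy between the minima at the two ends of the path at B3LYP-D3(BJ)/def2-SVP in the gas phase.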